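The question: for `[H]/[N:6]=[C:2](\C)[O:9][CH2:8][CH3:3]>>[CH2:3]=[CH2:8].C[C:2]([NH2:6])=[O:9]`, how high is the barrier, and how far have the changing bonds come at the top of it?

The forecaster could see the structures, the bonds that change, the level, the medium and what was asked, but it could see no number of the calculation. In the starting molecule C2 carries a methyl group, a double bond to N6 and a single bond to O9. O9 carries the ethyl group, whose C8 is bonded to oxygen and whose C3 carries H3. N6, C2, O9, C8, C3 and H3 are the reacting atoms, and they form a ring of six atoms. N6-H3 forms, and H3-C3 and O9-C8 break. C8-C3 rises to a double bond, C2-O9 rises to a double bond, and C2-N6 drops to a single bond.

The forecaster reasoned that this was a cyclic concerted elimination, the nitrogen analogue of ester pyrolysis. It argued that an imine nitrogen was a stronger base and a better hydrogen acceptor than a carbonyl oxygen. The forecaster judged that the methyl on C2 would give mild help to the developing amide. It thought that the primary carbon C8 would get no extra help with positive charge as O9-C8 stretched. The forecaster expected a barrier below that of the corresponding ester, and it expected one far above that of a simple radical or ionic step. The forecaster pictured H3 between C3 and N6 and O9-C8 at an intermediate stretch, and it concluded that the transition state would be central along the path.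

Now the calculation, with the height of the climb at the start. Unless something else is named, an energy here is an electronic energy at M06-2X/def2-TZVP on geometries from B3LYP-D3(BJ)/def2-SVP in the gas phase, and a barrier is counted from the minimum at the reactant end of the path. The calculation gives a barrier of 50.2 kcal/mol in electronic energy above the minimum at the reactant end of the path at M06-2X/def2-TZVP//B3LYP-D3(BJ)/def2-SVP in the gas phase. The blind forecast of 42.0 kcal/mol for the barrier in electronic energy above the minimum at the reactant end of the path at M06-2X/def2-TZVP//B3LYP-D3(BJ)/def2-SVP in the gas phase was 8.2 kcal/mol too low. The overall balance of the reaction is a reaction energy of 5.7 kcal/mol in electronic energy between the minima at the two ends of the path at M06-2X/def2-TZVP//B3LYP-D3(BJ)/def2-SVP in the gas phase.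

The path has a single stage, with a single imaginary frequency of 1551i cm-1. What moves in that mode? Of the stretching of the three forming and breaking bonds in the imaginary mode, H3-C3 makes up 51%, and of the stretching of the three forming and breaking bonds in the imaginary mode, N6-H3 makes up 49%. The heavy-atom cleavage has its own entry: of the stretching of the three forming and breaking bonds in the imaginary mode, O9-C8 makes up 1%.

Now the distances. The carbon end of the hydrogen transfer has an H3-C3 distance of 1.10 Å at the reactant end of the path and an H3-C3 distance of 1.37 Å at the transition state. For the forming bond on nitrogen the optimised structures have an N6-H3 distance of 1.02 Å at the product end of the path and an N6-H3 distance of 1.32 Å at the transition state. The forecast of 1.35 Å for N6-H3 was 0.03 Å too long, which counts as a hit. The bond from the ethyl group to oxygen shows an O9-C8 distance of 1.43 Å at the reactant end of the path and an O9-C8 distance of 1.88 Å at the transition state. The forecast of 2.05 Å for O9-C8 was 0.17 Å too long.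

The electrons are the last matter. The bond orders are of Wiberg's kind, in the IAO basis and the charges are IAO charges, at B3LYP-D3(BJ)/def2-SVP. The two bonds to the moving hydrogen carry an N6-H3 bond order of 0.43 at the transition state and an H3-C3 bond order of 0.44, and the bond from the ethyl group to oxygen carries an O9-C8 bond order of 0.47. The bond order of H3-C3 at the transition state, 0.44, and that of O9-C8, 0.47, are about the same. The remaining bonds stand at a C8-C3 bond order of 1.35 at the transition state, a C2-O9 bond order of 1.37 and a C2-N6 bond order of 1.51. The moving atom itself appears as H3 with a charge of 0.14 e at the reactant end of the path and H3 with a charge of 0.23 e at the transition state. The carbon it comes from appears as C3 with a charge of -0.39 e at the reactant end of the path and C3 with a charge of -0.48 e at the transition state. The two heteroatoms appear as O9 with a charge of -0.34 e at the reactant end of the path and O9 with a charge of -0.44 e at the transition state, then N6 with a charge of -0.52 e at the reactant end of the path and N6 with a charge of -0.48 e at the transition state.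

That leaves the position along the path. N6-H3 has made 49% of its change in bond order, H3-C3 has made 54% of its change in bond order and O9-C8 has made 49% of its change in bond order. The three forming and breaking bonds have made 51% of their change in bond order on average, and the calculation also has a synchronicity of 0.97 at the transition state. The blind forecast that the transition state would be central holds: this is a central transition state.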